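`C[C:2](=[CH2:5])[O:3][CH2:4]/[CH:8]=[CH:7]/F`

Six atoms carry every bond change in this step: C5, C2, O3, C4, C8 and C7, which at the saddle point form a ring of six atoms in a chair shape. The reactant `C[C:2](=[CH2:5])[O:3][CH2:4]/[CH:8]=[CH:7]/F` is an open chain in which the oxygen O3 links the carbon C2, bearing a methyl group and the terminal methylene C5, to the methylene C4 of a chain that ends in the fluorine-bearing carbon C7. The product is `C[C:2]([CH2:5][C@@H:7](F)[CH:8]=[CH2:4])=[O:3]`. Reading one structure against the other gives the changes. C5-C7 forms as the new carbon-carbon bond, and O3-C4 breaks. C2-O3 rises to a double bond and becomes the carbonyl group of a methyl ketone, while C5-C2 drops to a single bond. On the other side of the ring, C4-C8 rises to a double bond and C8-C7 drops to a single bond. C7 now carries four different groups and is a stereocentre in the product.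

The saddle point and the minima on both sides were optimised at B3LYP-D3(BJ)/def2-SVP in the gas phase, and each further level is a single point on those geometries. How high is the barrier at the level of the geometries, and what do the two further levels give for the same step? For the energies, barriers are counted from the reactant at its lowest located minimum; unless something else is named they are given in electronic energy, in the gas phase, at B3LYP-D3(BJ)/def2-SVP. The optimisation level yields a barrier in electronic energy above the reactant at its lowest located minimum at B3LYP-D3(BJ)/def2-SVP in the gas phase that comes to 27.5 kcal/mol. The step has a -20.3 kcal/mol reaction energy in electronic energy between the separate, relaxed molecules of the two sides at B3LYP-D3(BJ)/def2-SVP in the gas phase. What follows from a change of basis set alone? The single points give a barrier in electronic energy above the reactant at its lowest located minimum at B3LYP-D3(BJ)/6-31G(d)//B3LYP-D3(BJ)/def2-SVP in the gas phase that comes to 25.5 kcal/mol, and in electronic energy in the gas phase, the change from B3LYP-D3(BJ)/def2-SVP to B3LYP-D3(BJ)/6-31G(d)//B3LYP-D3(BJ)/def2-SVP lowers the barrier, counted from the reactant at its lowest located minimum, by 2.0 kcal/mol. Beside it stands a -21.3 kcal/mol reaction energy in electronic energy between the separate, relaxed molecules of the two sides at B3LYP-D3(BJ)/6-31G(d)//B3LYP-D3(BJ)/def2-SVP in the gas phase. The third level differs in both parts of its name. Here the step has a -21.2 kcal/mol reaction energy in electronic energy between the separate, relaxed molecules of the two sides at ωB97X-D/def2-TZVP//B3LYP-D3(BJ)/def2-SVP in the gas phase. The same step shows a barrier in electronic energy above the reactant at its lowest located minimum at ωB97X-D/def2-TZVP//B3LYP-D3(BJ)/def2-SVP in the gas phase that comes to 32.7 kcal/mol. Against the level of the geometries, in electronic energy in the gas phase, the change from B3LYP-D3(BJ)/def2-SVP to ωB97X-D/def2-TZVP//B3LYP-D3(BJ)/def2-SVP raises the barrier, counted from the reactant at its lowest located minimum, by 5.2 kcal/mol.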